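A: Look at the step as drawn: `C[C:3](=[O:6])[O:5][C@@H:9](C(=O)C(F)(F)F)[CH3:4]>>C[C:3]([OH:6])=[O:5].O=C(C(F)(F)F)[CH:9]=[CH2:4]`. The forecaster pictured a cyclic transition state of six atoms, with O6 reaching over to pluck H4 from C4.

B: As drawn, from left to right, this step is an ester pyrolysis (syn elimination of an acid from a carboxylic or carbonic ester). Which bonds have to change in the drawing?

A: H4-C4 and C9-O5 break, and H4-O6 forms. C4-C9 rises to a double bond, O5-C3 rises to a double bond, and C3-O6 drops to a single bond.

B: What else sits on C9?

A: C9 bears O5, the methyl carbon C4, and a ketone carbonyl that carries a trifluoromethyl group.

B: How did that group enter the estimate of the barrier?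

A: The forecaster reasoned that O5 would take up electron density as C9-O5 broke, leaving partial positive charge on C9. It expected the strongly electron-withdrawing acyl group to destabilise that charge. That should raise the barrier somewhat above that of a simple secondary acetate.

B: Was anything expected to pull the other way?

A: The forecaster thought that conjugation of the forming double bond with the ketone carbonyl would compensate in part. It concluded that the acyl group would still leave the barrier slightly raised.

B: And the geometry of the saddle point?

A: The forecaster expected C9-O5 to be stretched past a normal single bond, with the transfer of H4 to O6 about midway. It reasoned that bond breaking and bond forming would progress in balance, and it judged the transition state central.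

B: Now the calculation, beginning with the energy. What is the frame?

A: Barriers are counted from the minimum at the reactant end of the path; unless something else is named they are given in electronic energy, in the gas phase, at ωB97M-V/def2-TZVP//B3LYP-D3(BJ)/def2-SVP. The calculation gives a 52.0 kcal/mol barrier in electronic energy above the minimum at the reactant end of the path at ωB97M-V/def2-TZVP//B3LYP-D3(BJ)/def2-SVP in the gas phase. The blind forecast of 44.0 kcal/mol for the barrier in electronic energy above the minimum at the reactant end of the path at ωB97M-V/def2-TZVP//B3LYP-D3(BJ)/def2-SVP in the gas phase was 8.0 kcal/mol too low.

B: And the balance between the two ends?

A: Between them lies a reaction energy of 10.2 kcal/mol in electronic energy between the minima at the two ends of the path at ωB97M-V/def2-TZVP//B3LYP-D3(BJ)/def2-SVP in the gas phase.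

B: Take the carbon-oxygen bond that breaks. How does it look along the path?

A: The optimised structures have C9-O5 at 1.44 Å at the reactant end of the path and C9-O5 at 2.00 Å at the transition state. The forecast of 2.02 Å for C9-O5 was 0.02 Å too long, which counts as a hit.

B: What about the hydrogen in transit?

A: On the carbon side, the path shows H4-C4 at 1.10 Å at the reactant end of the path and H4-C4 at 1.30 Å at the transition state. On the oxygen side, the computed path has H4-O6 at 0.97 Å at the product end of the path and H4-O6 at 1.33 Å at the transition state. The forecast of 1.30 Å for H4-O6 was 0.03 Å too short, which counts as a hit.

B: Does the path pass through any intermediate stage?

A: Along the path the bonds change in one stage.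

B: What do the electrons do at the saddle point?

A: Bond orders are Wiberg bond orders in the IAO basis and charges are IAO charges, at B3LYP-D3(BJ)/def2-SVP. The three drawn bonds to H4 and O5 carry an H4-O6 bond order of 0.35 at the transition state, an H4-C4 bond order of 0.48 and a C9-O5 bond order of 0.35. Of the two that break, the bond order of H4-C4 at the transition state, 0.48, is larger than that of C9-O5, 0.35. Around the rest of the ring, the saddle point has a C4-C9 bond order of 1.36 at the transition state, an O5-C3 bond order of 1.38 and a C3-O6 bond order of 1.46.

B: How far has each of the three bonds come?

A: H4-O6 has covered 42% of the way to its product bond order. H4-C4 has covered 50% of the way to its product bond order. C9-O5 has covered 62% of the way to its product bond order. The three forming and breaking bonds have made 51% of their change in bond order on average. The blind forecast that the transition state would be central holds: the saddle point is central.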